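The bonds to be made and broken, named by their labels, stand in `N[O:1][CH:9](N)[CH2:3][OH:8]>>N[O:1][CH2:3][CH:9](N)[OH:8]`: C9-O8 and C3-O1 form, C9-O1 and C3-O8 break. This step is classed by the bonds that change in it: two carbon-oxygen bonds form and two carbon-oxygen bonds break; the other members are steps that start from one molecule, taken from two public data sets and computed anew, that share this pattern. Of a structure only the changing bonds, and which of them have an atom in common, decide on membership; 9 non-hydrogen atoms is the largest member's size. The reactant is a chain of two carbon atoms, each of which carries an oxygen atom. C9 is a methine carbon: it bears one hydrogen, an amino group and O1. O1 is the inner oxygen of an aminooxy group, bonded to C9 on one side and, on the other, to a nitrogen that carries two hydrogens. C3 is a methylene carbon, and its oxygen substituent is O8, the oxygen of a primary hydroxyl group. C9 and C3 are directly bonded, so the two oxygen atoms stand on neighbouring carbons. The reacting atoms are C9, O1, C3 and O8, two carbons and two oxygens. At the saddle point they form a ring of four atoms. In the product, C3-O1 is a new bond, and C3 is a methylene carbon bearing the aminooxy group. C9-O8 is the other new bond, and C9 now bears the hydroxyl group beside its amino group and its hydrogen, which makes it a carbon with two heteroatom substituents. Measured from the minimum at the reactant end of the path, the two barriers share one level, B3LYP-D3(BJ)/def2-SVP in the gas phase, which also gave geometries and harmonic frequencies; in this class one molecule passes through the saddle point. Vibrations keep half a quantum each even at absolute zero: the zero-point energy; its change on the way to the saddle point goes into the barrier. For this step the calculation gives 71.7 kcal/mol in electronic energy and 68.1 kcal/mol with zero-point energy: its correction is -3.6 kcal/mol. 127 steps counted for the class: a median correction of -3.4 kcal/mol, four in five between -4.2 kcal/mol and -2.8 kcal/mol; this step's correction lies inside that range. The rule to carry over: electronic barrier less 3.4 kcal/mol gives the barrier with zero-point energy, within 0.8 kcal/mol for at least four in five counted steps. On this step the rule predicts 68.3 kcal/mol, the calculation finds 68.1 kcal/mol, 0.2 kcal/mol away, inside the margin.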